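Start with what sits on the reacting atoms in `CC[N+:3](=[CH2:1])[O-:8].CCC(=O)[C:6](C)=[CH2:9]>>CCC(=O)[C@@:6]1(C)[CH2:1][N:3](CC)[O:8][CH2:9]1`. Trust the drawing for connections and for nothing else. In the nitrone, N3 carries an ethyl group and the formal positive charge; it is double-bonded to the methylene carbon C1 and single-bonded to O8, which carries the formal negative charge. C1 bears only hydrogens. In the alkene, C6 carries a methyl group and a propanoyl group, whose carbonyl carbon stands directly on C6, while C9 at the other end of the double bond is a methylene end. Nothing but hydrogen sits on C9, and C6 has no hydrogen at all.

As drawn, from left to right, this step is a 1,3-dipolar cycloaddition of a nitrone to an alkene.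

Two bonds form, C1-C6 and O8-C9. C1-N3 drops to a single bond. C6-C9 drops to a single bond. N3-O8 is drawn single on both sides, and the drawing has nothing more to say on it. In the product, C6 still holds its methyl group and its propanoyl group, N3 keeps its ethyl group, and the ring runs through C6, C1, N3, O8 and C9, five atoms in all. The drawing leaves open how long the new bonds are along the way and what the passage costs. Those answers have to come from the calculation, and its terms need stating. Unless something else is named, barriers are counted from the complex of the two partners and given in electronic energy, in the gas phase, at B3LYP-D3(BJ)/def2-SVP. Also, by bond order is meant the Wiberg bond order in the IAO basis.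

How far apart do C1 and C6 stand, and O8 and C9, on the way up? 51% into the stretch of the path in which the bonds change, the electronic energy at B3LYP-D3(BJ)/def2-SVP in the gas phase stands at 15.4 kcal/mol above the complex of the two partners; C1-C6 is 2.26 Å long (bond order 0.32), O8-C9 is 2.01 Å long (0.39).

Where, then, does the transition state lie? 55% of the stretch of the path in which the bonds change lies before the transition state.

Does that per cent tell how far the bond changes have come at the transition state? Judged by how far the bond changes have come at the transition state, 42% on average (under 40% early, over 60% late), the transition state is central; the per cent of the stretch says where it lies on the way, which is another measure.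

How high does the energy stand at that transition state? The calculation gives a 15.6 kcal/mol barrier above the complex of the two partners, in electronic energy at B3LYP-D3(BJ)/def2-SVP in the gas phase. Beside it stands an 18.1 kcal/mol barrier above the complex of the two partners, in electronic energy at ωB97M-V/def2-TZVP//B3LYP-D3(BJ)/def2-SVP in the gas phase.

And what do the pairs C1, C6 and O8, C9 look like on the other side of the barrier? 77% into the stretch of the path in which the bonds change, the electronic energy at B3LYP-D3(BJ)/def2-SVP in the gas phase stands at 8.1 kcal/mol above the complex of the two partners; C1-C6 is 1.94 Å long (bond order 0.67), O8-C9 is 1.73 Å long (0.73).

At 77% of that stretch the path is not yet at its end: the energy there lies 24.5 kcal/mol above the minimum at the product end of the path. The step has a reaction energy that comes to -16.4 kcal/mol between the minima at the two ends of the path, in electronic energy at B3LYP-D3(BJ)/def2-SVP in the gas phase. The path computed for this step runs through the exo saddle point.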